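Which bonds have to break in `CC(C)=[C:3]1[O:2][C:9](=O)[C@H:1]1c1ncco1>>CC(C)=[C:3]=[O:2].O=[C:9]=[CH:1]c1ncco1`? Two of them: C1-C3 and C9-O2. The step drawn here, read from left to right, is a [2+2] cycloreversion of a 4-alkylidene beta-lactone to two ketenes.

Now look at what you have on the left. The reactant `CC(C)=[C:3]1[O:2][C:9](=O)[C@H:1]1c1ncco1` holds a four-membered ring of three carbons and one oxygen. Walk round it by the labels and you meet C1, C3, O2, C9, and then C1 again. What does each of these atoms carry? C1 is a stereocentre: it bears one hydrogen and an oxazole ring, a five-membered ring joined to C1 through the carbon that stands between its nitrogen and its oxygen. C3 carries a double bond outside the four-membered ring, to a carbon with two methyl groups. C9 carries a carbonyl oxygen, also outside that ring. O2 has its two ring bonds, one to C3 and one to C9, and nothing else.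

Now cut the ring at C1-C3 and at C9-O2. Which ring bonds do you have left? You have C1-C9 and O2-C3, and each of them rises to a double bond. Does a bond form between atoms that were apart in the reactant? No: the ring simply falls into two molecules. On the right you find `CC(C)=[C:3]=[O:2]`, where C3 stands between a double bond to O2 and a double bond to the carbon with the two methyl groups. Beside it you find `O=[C:9]=[CH:1]c1ncco1`. On C1 remain one hydrogen and the oxazole ring, with the stereocentre gone, and C9 now stands between double bonds to C1 and to its carbonyl oxygen.

Electronic energies in the gas phase, barriers from the reactant at its lowest located minimum; both levels on geometries from B3LYP-D3(BJ)/def2-SVP. The barrier of this step: 55.4 kcal/mol at B3LYP-D3(BJ)/def2-SVP; 59.6 kcal/mol at ωB97M-V/def2-TZVP; the move, +4.2 kcal/mol. Over 55 steps of the class, computed alike, that change has a median of +2.0 kcal/mol; its middle eight tenths run from +0.8 kcal/mol to +3.6 kcal/mol: this step lies over the upper end of that span. Add the class's median to a barrier at B3LYP-D3(BJ)/def2-SVP: in eight of ten or more of these steps the sum lay within 1.6 kcal/mol of the barrier at ωB97M-V/def2-TZVP; on a next step of the class allow for as much. For this step the sum did not come within the allowance: 57.4 kcal/mol, 2.2 kcal/mol from its barrier at ωB97M-V/def2-TZVP; with nothing added the two barriers lie 4.2 kcal/mol apart; this step is one of the 55 steps counted.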